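`N#C[C:6]#[N+:3][O-:9].COC[C:2](C(=O)OC)=[CH2:5]`

Let us take this case slowly, and let us start with the ring. Five atoms carry everything that happens: C6, N3 and O9 from one molecule, C2 and C5 from the other. You can trace the ring as C6, N3, O9, C5, C2 and back to C6.

The partner with three of these atoms is `N#C[C:6]#[N+:3][O-:9]`. In it C6 bears a cyano group and is drawn with a triple bond to N3. N3 has a formal positive charge and O9 a formal negative one. The other partner is `COC[C:2](C(=O)OC)=[CH2:5]`. Its C2 bears a methoxymethyl group and a methyl ester group, while C5 is a plain methylene end. What comes out is `COC[C@:2]1(C(=O)OC)[C:6](C#N)=[N:3][O:9][CH2:5]1`, a ring of five atoms as drawn, with the cyano group still on C6 and both groups still on C2.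

Which bonds have to change? Read them off the drawings. C6-C2 forms. O9-C5 forms. C6-N3 drops to a double bond, and C2-C5 drops to a single bond. Two new bonds close one ring.

That leaves you with questions that the drawings cannot answer. How high is the climb? Where on the path does the transition state lie? How long are the two new bonds at a given point, and what bond orders do they have there?

Two conventions are needed for the walk along the path. On energies: unless something else is named, an energy here is an electronic energy at B3LYP-D3(BJ)/def2-SVP in the gas phase, and a barrier is counted from the complex of the two partners. On bonds: bond orders are Wiberg bond orders in the IAO basis.

How high, then? The top of the path corresponds to a barrier in electronic energy above the complex of the two partners at B3LYP-D3(BJ)/def2-SVP in the gas phase that comes to 13.5 kcal/mol. On the same geometries, a second method yields a barrier in electronic energy above the complex of the two partners at ωB97M-V/def2-TZVP//B3LYP-D3(BJ)/def2-SVP in the gas phase that comes to 15.3 kcal/mol.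

And where is that top? In the calculation, the transition state comes at 33% of the stretch of the path in which the bonds change. As a verdict on this position, judged by how far the bond changes have come, the transition state is early. You may also ask whether there is any stop on the way, and here the path runs in one stage.

Now walk past the top and look at the two gaps that are closing, the one from C6 to C2 and the one from O9 to C5. Keep your eye on both lengths and both bond orders, and on the energy beside them. At the point I have chosen, 48% into the stretch of the path in which the bonds change, the electronic energy at B3LYP-D3(BJ)/def2-SVP in the gas phase stands at 11.0 kcal/mol above the complex of the two partners; C6-C2 is 2.11 Å long (bond order 0.43), O9-C5 is 2.11 Å long (0.41).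

How do the two new bonds run through their own middle? The computed path shows that C6-C2 is half changed at 51% of the stretch of the path in which the bonds change, and that O9-C5 is half changed at 52% of that stretch.

What is there to look at next? Go on toward the product end, where the ring of the product is taking its drawn form. Ask once more for the same five quantities: the energy, two lengths, two bond orders. Close to the end of the stretch, 95% into the stretch of the path in which the bonds change, the electronic energy at B3LYP-D3(BJ)/def2-SVP in the gas phase stands at 25.2 kcal/mol below the complex of the two partners; C6-C2 is 1.63 Å long (bond order 0.88), O9-C5 is 1.62 Å long (0.83).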